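Reading `COC(=O)[c:8]1[n:2][n:6][cH:10][n:7][n:1]1.OC[C:3]#[CH:11]>>COC(=O)[C@:8]12[N:2]=[N:6][C@H:10]([N:7]=[N:1]1)[C:3](CO)=[CH:11]2` from the left, start with what hangs on the reacting atoms. The ring carbon C8 carries the ester group and the ring carbon C10 carries a hydrogen. N1 and N2 flank C8, while N6 and N7 flank C10. On the triple bond, C3 carries the hydroxymethyl group and C11 carries a hydrogen. Two bonds form, C8-C11 and C10-C3.

As drawn, from left to right, this step is a Diels-Alder reaction of an azine with an alkyne.

The forecaster reasoned that the four nitrogens and the ester group would pull electrons out of the ring, so that they would flow in from the alkyne. It reasoned that a stiff triple bond would keep the barrier from being low despite that pull. The forecaster argued that the filled alkyne orbital should be larger at C11 and, mistakenly, that the empty ring orbital should be largest at C8; the ester, as a π acceptor, makes that orbital larger at the far carbon, C10. On the forecaster's premise, the pairing should make C8-C11 change before C10-C3. The lag should be too small to give an intermediate, and the forecaster concluded that the path should run in one stage. The forecaster judged that the transition state should be central.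

Now to the path itself, with C8-C11 and C10-C3 as the two bonds to watch. The bond orders are of Wiberg's kind, in the IAO basis and the charges are IAO charges. Here the level is B3LYP-D3(BJ)/def2-SVP in the gas phase, energies are told in electronic energy and a barrier is measured from the complex of the two partners, save where something else is named.

Where does the transition state lie? The transition state is reached at 43% of the stretch of the path in which the bonds change. For C8-C11 and C10-C3 at this place, once 43% of the stretch of the path in which the bonds change lies behind, the electronic energy at B3LYP-D3(BJ)/def2-SVP in the gas phase has come to 16.6 kcal/mol above the complex of the two partners; C8-C11 measures 2.17 Å (bond order 0.31), C10-C3 measures 2.21 Å (0.30). The blind forecast that the transition state would be central does not hold: the two forming bonds have made 29% of their change in bond order at the transition state, on average: by that measure (under 40% early, over 60% late) it is early; where it lies on the way, in per cent of the stretch, is another measure.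

The height of that point comes out as a barrier of 19.0 kcal/mol in electronic energy above the complex of the two partners at ωB97M-V/def2-TZVP//B3LYP-D3(BJ)/def2-SVP in the gas phase. The path's own figure is a barrier of 16.6 kcal/mol in electronic energy above the complex of the two partners at B3LYP-D3(BJ)/def2-SVP in the gas phase. The blind forecast of 20.0 kcal/mol for the barrier in electronic energy above the complex of the two partners at B3LYP-D3(BJ)/def2-SVP in the gas phase turned out 3.4 kcal/mol too high.

And do C8-C11 and C10-C3 change one after the other? The blind forecast that C8-C11 would change before C10-C3 along the path does not hold: along the path C8-C11 and C10-C3 change together. Taken bond by bond, C8-C11 reaches half of its change at 56% of the stretch of the path in which the bonds change, and C10-C3 reaches half of its change at 58% of that stretch.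

Now the shape of the path. The blind forecast that the path would run in one stage holds: the path has a single stage.

Turning again to C8-C11 and C10-C3, once 97% of the stretch of the path in which the bonds change lies behind, the electronic energy at B3LYP-D3(BJ)/def2-SVP in the gas phase has come to 27.4 kcal/mol below the complex of the two partners; C8-C11 measures 1.57 Å (bond order 0.97), C10-C3 measures 1.55 Å (0.96).

The path goes on beyond the point at 97% of that stretch: the energy there is still 11.8 kcal/mol above the minimum at the product end of the path. The calculation gives a reaction energy of -39.2 kcal/mol in electronic energy between the minima at the two ends of the path at B3LYP-D3(BJ)/def2-SVP in the gas phase.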